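The problem as it is set: take `N[CH2:7][OH:1].C[N:4](C)[CH3:2]>>N[CH:7]=[O:1].C[NH:4]C.[CH4:2]`. How high is the barrier, and which of the two forming bonds, H1-N4 or H7-C2, is further along at the transition state? The convention for the answer: barriers are counted from the separate reactants, each as the data set optimised it on its own; unless something else is named they are given in electronic energy, in the gas phase, at B3LYP-D3/TZVP. The energies are the RGD1 data set's own, at B3LYP-D3/TZVP; the set assigned the saddle point to this reaction with a trained classifier and reports no path followed from it at a DFT level; bond orders and charges are ours, at B3LYP-D3(BJ)/def2-SVP on the data set's geometries.

I begin with the drawn structures. One reactant is `N[CH2:7][OH:1]`, the other `C[N:4](C)[CH3:2]`. In the reactant, C7 carries an amino group, the hydrogen H7 and the hydroxyl oxygen O1, and O1 carries H1. In the amine, N4 carries three methyl groups, and C2 is one of them. The products are `NC=O`, `CNC` and `C`.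

I list the changes. C7-H7 breaks. O1-H1 breaks. C2-N4 breaks. H7-C2 forms, which gives methane. H1-N4 forms, which gives the secondary amine. C7-O1 rises to a double bond. I count the reacting atoms: O1, H1, N4, C2, H7, C7. They form a ring of six atoms at the transition state. I commit to that and go on.

Now the height. The forecaster reasoned that H7 would have to attack a saturated methyl carbon as a hydride. It reasoned that the ring would force a bent approach. The forecaster thought a neutral nitrogen should let go of its methyl group poorly, and it thought the proton from oxygen would only partly compensate. A costly step was therefore expected.

For this case the calculation gives a barrier in electronic energy at B3LYP-D3/TZVP in the gas phase (above the separate reactants, each as the data set optimised it on its own) that comes to 77.2 kcal/mol. On the barrier: the blind forecast of 65.0 kcal/mol for the barrier in electronic energy at B3LYP-D3/TZVP in the gas phase (above the separate reactants, each as the data set optimised it on its own) was 12.2 kcal/mol too low. For the balance between the two sides the calculation gives a reaction energy of -15.0 kcal/mol in electronic energy at B3LYP-D3/TZVP in the gas phase (between the molecules of the two sides, each as the data set optimised it on its own). For the back reaction it gives a reverse barrier of 92.2 kcal/mol in electronic energy at B3LYP-D3/TZVP in the gas phase (above the separate products, each as the data set optimised it on its own).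

Next, the shape of the saddle point. The forecaster pictured H7 between its two carbons, and it expected C7-H7 to be stretched well beyond a normal bond. The forecaster expected the proton transfer from O1 to N4 to be less advanced than the hydride movement, and it expected O1-H1 to be stretched only moderately.

The calculated saddle point has lengths of 1.63 Å for H7-C2 and 1.07 Å for H1-N4 and 1.22 Å for C7-H7 and 1.54 Å for O1-H1 and 2.09 Å for C2-N4 at the transition state. On the carbon-hydrogen bond: the forecast of 1.45 Å for C7-H7 was 0.23 Å too long. On the oxygen-hydrogen bond: the forecast of 1.25 Å for O1-H1 was 0.29 Å too short.

Lengths of unlike bonds are awkward to set side by side. I turn to bond orders. A word on terms: by bond order is meant the Wiberg bond order in the IAO basis, by charge the IAO charge, at B3LYP-D3(BJ)/def2-SVP on the data set's geometries. On the proton side, O1-H1 has made 78% of its change in bond order at the transition state, and H1-N4 has made 77% of its change in bond order. On the hydride side, C7-H7 has made 31% of its change in bond order, and H7-C2 has made 30% of its change in bond order. The forecaster's guess that the proton transfer would be less advanced than the hydride movement did not hold. The bond that the methyl group gives up stands between these: C2-N4 has made 57% of its change in bond order. For the hydride's two bonds, C7-H7 and H7-C2 are about equally far along at the transition state. Over the whole ring, the several forming and breaking bonds have made 55% of their change in bond order on average at the transition state, and this is a central transition state.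

What do the charges show at the ring atoms? The calculation puts -0.62 e on O1 at the transition state, 0.28 e on H1 and 0.06 e on H7.

The question about the two forming bonds remains. For these two, the bond order of H1-N4 at the transition state, 0.71, is larger than that of H7-C2, 0.29.

The answer: a barrier of 77.2 kcal/mol in electronic energy at B3LYP-D3/TZVP in the gas phase (above the separate reactants, each as the data set optimised it on its own); H1-N4 further along than H7-C2 at the transition state.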